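For the step `C1CCCCC1n1nc([c:9]c1N(C(Cn1nnc(n1)-c1ccccc1)=O)C[CH:8]=[CH2:7])C1(CC1)C>>c1ccc(-c2nn(nn2)CC(N2C[C@@H:8]([c:9]3c(C4(CC4)C)nn(C4CCCCC4)c32)[CH2:7])=O)cc1`, which bonds change, how long are they at the transition state, and what is the barrier?

C9 is a ring carbon of the pyrazole, drawn with an unpaired electron and no hydrogen. One neighbour of C9 carries the methylcyclopropyl group, and the other neighbour carries the amide nitrogen. That nitrogen bears two further groups: the acyl group with the phenyltetrazole, and the allyl group, whose methylene links it to C8. C8 is the inner alkene carbon and C7 the terminal methylene. The cyclohexyl group stands on the pyrazole nitrogen next to the carbon that bears the amide nitrogen.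

As drawn, the step is an attack of an aryl radical on an allyl group that makes a five-membered ring.

C8-C9 is the new bond, and it closes the ring through the amide nitrogen and the allyl methylene. C7-C8 becomes single, and the product carries the unpaired electron on C7. As drawn, no bond breaks.

How long is the forming bond at the transition state? And how long is C7-C8 there, set beside its length on either side?

The computed geometry has C8-C9 of length 2.25 Å in the transition structure and C7-C8 at 1.35 Å at the saddle point. The alkene of the allyl group has C7-C8 of length 1.32 Å at the path's reactant end. The cyclised structure has C8-C9 at 1.52 Å at the product end of the path and C7-C8 at 1.48 Å at the end of the path.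

How large is the barrier, and where does the step finish? In what comes next, counting starts at the starting minimum, in gas-phase electronic energy. The origin of coordinates and energies is a neural network potential, OrbMol v2. This step has a 6.2 kcal/mol barrier. The same step carries a reaction energy of -27.7 kcal/mol from one end of the path to the other. The barrier is that of a single initial conformer. The potential stands in for ωB97M-V with def2-TZVPD.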